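We begin at the methoxy group of `c1cc(nc(N)n1)-c1c[c:4]([c:7](-[c:6]2[cH:8]c(cc[c:1]2[O:2]C)Cl)[nH:3]1)C(N)=O`, case A, and walk from O2 onto C1 of a benzene ring. Going the long way round that ring, we pass two bare ring carbons, then a carbon holding chlorine, then C8, and we arrive at C6. There the C6-C7 bond carries us onto a pyrrole ring, whose far carbon holds an aminopyrimidine ring and whose C4 holds a primary amide.

OrbMol v2 (a neural network potential) gave both energies and geometries.

Beside it on the board we put `C(F)(F)(c1ccc([NH:17][C:12]([c:13]2[c:16]([cH:14]c(cc2)OC)-[c:18]2[cH:15]ccc[c:9]2[O:10]C)=O)cc1)F`, case B, and we walk in from its trifluoromethyl group. We cross a benzene ring to the amide nitrogen opposite that group, pick up H17 there, and step on through C12 and C13 to C16. The C16-C18 bond then takes us onto a third benzene ring. A further methoxy group sits on the carbon beside C14.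

The step, each time, is a turn about the bond linking two aromatic rings, through the plane.

Now we write out the atoms flanking each moving bond. Around C6-C7 of case A, C4 bears an acyl carbon, N3 bears a hydrogen, C1 bears a methoxy group and C8 bears a hydrogen. Around C16-C18 of case B, C9 bears a methoxy group, C15 bears a hydrogen, C13 bears an acyl carbon and C14 bears a hydrogen.

We see the same pattern twice: a methoxy group on one ring and an amide on the other. The drawings part at N3, a pyrrole nitrogen holding H3, whose counterpart in the second drawing is C14, a benzene carbon holding H14. One axis joins benzene to pyrrole, and the other joins benzene to benzene.

These molecules differ in more than the groups next to the axis.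

We push the first drawing through. Going through the plane brings C1 of case A past N3 and C8 past C4. The twist about C6-C7 of case A moves from about 35° through 2° in the transition structure to about 40°. Where C1 of case A passes N3, O2···H3 closes to 1.90 Å at the transition state.

We do the same with the second drawing. Going through the plane brings C13 of case B past C15 and C14 past C9. In the form it leaves the angle between the two ring planes of case B is about 85°, at the transition state 3°, in the form it reaches about 65°. Where C13 of case B passes C15, the nearest approach is C12···H15 at 2.07 Å.

Where does H17 go? In the form it leaves H17···O10 of case B is 2.1 Å, at the transition state 5.7 Å, in the form it reaches 6.0 Å. C13-C12 of case B turns as well on the way.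

A single transition state was computed for each molecule, and more may exist.

We leave the shapes now and turn to the numbers on the board.

The potential imitates ωB97M-V with def2-TZVPD.

We fix one convention before writing any energy down.

Gas-phase electronic energy is meant, counted from the first minimum.

We write down a saddle point 1.5 kcal/mol above the start for case A and a saddle point 14.5 kcal/mol above the start for case B.

Each barrier comes from one starting conformer only.

End minus start of case A comes to 0.0 kcal/mol, and the two count as level. The second minimum of case B sits 3.5 kcal/mol above the first.

The barrier of case B is 13.0 kcal/mol higher than that of case A.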